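Question: for the loss of ammonia from `CC(C)NCN`, how high is the barrier, and by how much does the number move when the level of theory is changed?

Answer. Three bonds as drawn have to change in `C[CH:1](C)[NH:3][CH2:8][NH2:4]>>C[C-:1](C)[NH+:3]=[CH2:8].[NH3:4]`. C1-H1 breaks, C8-N4 breaks, and N4-H1 forms. H1 starts on C1, the carbon that carries the two methyl groups and is bonded to N3. N4 is the terminal amino nitrogen, held to the rest of the molecule only through the methylene carbon C8. When N4 takes up H1 and lets go of C8, it leaves as ammonia, `N`. What remains is `C[C-:1](C)[NH+:3]=[CH2:8]`, drawn with a negative formal charge on C1, a positive formal charge on N3 and a double bond from N3 to C8. The reactant carries no formal charges, so the step creates a pair of opposite charges on neighbouring atoms.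

For H1 to reach N4, the chain has to bring both ends within reach of each other. At the saddle point the reacting atoms C1, N3, C8, N4 and H1 form a ring of five atoms.

The saddle point and the minima on both sides of it were optimised at B3LYP-D3(BJ)/def2-SVP; each other level is a single point on those structures. What does breaking two bonds and separating charge cost at the geometry's own level? For the energies, what follows is electronic energy at B3LYP-D3(BJ)/def2-SVP in the gas phase wherever nothing else is named, with each barrier counted from the minimum at the reactant end of the path. The calculation gives a 72.0 kcal/mol barrier in electronic energy above the minimum at the reactant end of the path at B3LYP-D3(BJ)/def2-SVP in the gas phase. The products lie at a reaction energy of 35.2 kcal/mol in electronic energy between the minima at the two ends of the path at B3LYP-D3(BJ)/def2-SVP in the gas phase.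

How does the barrier come out at the next level? The calculation gives an 80.2 kcal/mol barrier in electronic energy above the minimum at the reactant end of the path at M06-2X/def2-TZVP//B3LYP-D3(BJ)/def2-SVP in the gas phase. Against the geometry's own level, going from B3LYP-D3(BJ)/def2-SVP to M06-2X/def2-TZVP//B3LYP-D3(BJ)/def2-SVP, in electronic energy in the gas phase, raises the barrier, counted from the minimum at the reactant end of the path, by 8.2 kcal/mol. For the two ends of the path this level gives a reaction energy of 39.8 kcal/mol in electronic energy between the minima at the two ends of the path at M06-2X/def2-TZVP//B3LYP-D3(BJ)/def2-SVP in the gas phase.

And at the remaining level? Here the calculation gives a 79.9 kcal/mol barrier in electronic energy above the minimum at the reactant end of the path at ωB97M-V/def2-TZVP//B3LYP-D3(BJ)/def2-SVP in the gas phase, with a reaction energy of 41.4 kcal/mol in electronic energy between the minima at the two ends of the path at ωB97M-V/def2-TZVP//B3LYP-D3(BJ)/def2-SVP in the gas phase. As for the shift, going from B3LYP-D3(BJ)/def2-SVP to ωB97M-V/def2-TZVP//B3LYP-D3(BJ)/def2-SVP, in electronic energy in the gas phase, raises the barrier, counted from the minimum at the reactant end of the path, by 7.9 kcal/mol.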